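How far has a hydrogen come, at the saddle point, when it has to be handed between two carbon atoms that both sit on the same nitrogen? The case is `O[C@H:6]1[CH:7]=[CH:1][CH:3]=[N+:8]1[CH2-:10]>>O[c:6]1[cH:7][cH:1][cH:3][n:8]1[CH3:10]`. In the reactant `[CH2-:10][N+:8]1=[CH:3][CH:1]=[CH:7][C@@H:6]1O`, a five-membered ring holds N8, C6, C7, C1 and C3. N8 carries a formal positive charge and, outside the ring, the methylene carbon C10 with a formal negative charge. C6 is the one saturated ring atom; it bears the hydroxyl group and H6. The product `[CH3:10][n:8]1[cH:3][cH:1][cH:7][c:6]1O` has a methyl group on N8 and no formal charges.

Reading the two drawings side by side, C6-H6 breaks and C10-H6 forms. C6 and C10 are both bonded to N8, so the reacting atoms H6, C6, N8 and C10 make up a ring of four atoms at the transition state. Four further changes can be read from the drawings, with the product in its Kekulé form: C7-C6 and C1-C3 rise to double bonds, and C1-C7 and C3-N8 drop to single bonds. The open questions concern the single picture at the saddle point. Where does H6 stand between its two carbon atoms? Does either of the two bonds to H6 show a greater share of its change than the other? And does H6 carry a different charge there than in the reactant?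

On the geometry, the calculation gives a clear statement: C10-H6 at the transition state, 1.61 Å, is longer than C6-H6, 1.34 Å. For comparison, a bound H6 is described by C6-H6 at 1.10 Å in the reactant as the data set optimised it.

Distances alone do not say how much bonding each contact holds. For that, charges are IAO charges and bond orders are Wiberg bond orders in the IAO basis, at B3LYP-D3(BJ)/def2-SVP on the data set's geometries. The calculation finds a C6-H6 bond order of 0.50 at the transition state and a C10-H6 bond order of 0.41. Expressed as shares of each bond's own change, C6-H6 stands at 46% of its change in bond order, and C10-H6 stands at 42% of its change in bond order. By the criterion applied to these shares, at the transition state, C6-H6 and C10-H6 are about equally far along. As to the position of the saddle point between the two sides, the transition state is central.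

The charge question is answered by two values for the hydrogen: the calculation assigns a charge of 0.16 e on H6 in the reactant as the data set optimised it and a charge of 0.16 e on H6 at the transition state. For the receiving carbon it gives a charge of -0.30 e on C10 in the reactant as the data set optimised it and a charge of -0.37 e on C10 at the transition state.

How high, then, is the barrier for this four-membered arrangement? On conventions: what follows is electronic energy at B97-D3/def2-mSVP in the gas phase wherever nothing else is named, with each barrier counted from the reactant as the data set optimised it. The energies at B97-D3/def2-mSVP are those of the data set of Grambow, Pattanaik and Green; the set checked that the motion of the imaginary mode fits the bonds that change and reports no path followed down from the saddle point; bond orders, charges and any energy named at B3LYP-D3(BJ)/def2-SVP are ours, on the data set's geometries. The data set lists this step in the opposite direction: the side told here as the reactant is the one that it lists as the product, and the barrier told here is counted from the data set's own energies of the saddle point and of that side. The calculation gives a barrier in electronic energy at B97-D3/def2-mSVP in the gas phase (above the reactant as the data set optimised it) that comes to 56.3 kcal/mol. How do the two sides compare? The calculation yields a reaction energy of -39.4 kcal/mol in electronic energy at B97-D3/def2-mSVP in the gas phase (between the two sides as the data set optimised them). For the way back, the calculation gives a reverse barrier in electronic energy at B97-D3/def2-mSVP in the gas phase (above the product as the data set optimised it) that comes to 95.7 kcal/mol.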